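`c1ccc([N+:9](=[CH2:5])[O-:3])cc1.CS[C:7]#[CH:6]`

Two bonds have to be made, C5-C6 and O3-C7, in the step `c1ccc([N+:9](=[CH2:5])[O-:3])cc1.CS[C:7]#[CH:6]>>CS[C:7]1=[CH:6][CH2:5][N:9](c2ccccc2)[O:3]1`. The step drawn here, read from left to right, is a 1,3-dipolar cycloaddition of a nitrone to an alkyne.

On the left, C5 is a methylene carbon joined by a double bond to N9. N9 carries a formal positive charge, the phenyl ring and O3, and O3 carries a formal negative charge. In the other partner, C6 is the terminal carbon of the triple bond and keeps its hydrogen, while C7 is the inner carbon, joined to the sulfur of the methylthio group.

The drawing marks no bond as broken outright. C5-N9 drops to a single bond. C6-C7, triple on the left, is drawn double on the right. The phenyl ring on N9 and the methyl group on sulfur are drawn alike on both sides.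

On the right stands a ring of five atoms: O3, C7, C6, C5 and N9. In this ring C5 stands between N9 and C6, C6 between C5 and C7, and O3 between C7 and N9. The molecule on the right is drawn with no formal charge.

The structures leave the path itself open, and the numbers need their terms. Energies are given in electronic energy at B3LYP-D3(BJ)/def2-SVP in the gas phase and a barrier is counted from the complex of the two partners, unless something else is named. Likewise, the bond orders are of Wiberg's kind, in the IAO basis and the charges are IAO charges.

What separates C5 from C6, and O3 from C7, on the way up? 26% into the stretch of the path in which the bonds change, the electronic energy at B3LYP-D3(BJ)/def2-SVP in the gas phase stands at 10.8 kcal/mol above the complex of the two partners; C5-C6 is 2.29 Å long (bond order 0.23), O3-C7 is 2.42 Å long (0.15).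

Where does the transition state lie? The transition state comes at 34% of the stretch of the path in which the bonds change.

How far have the bond changes come there? Judged by how far the bond changes have come at the transition state, 27% on average (under 40% early, over 60% late), the transition state is early; the per cent of the stretch says where it lies on the way, which is another measure.

How high does that saddle point stand? The climb comes out as a barrier of 11.5 kcal/mol at B3LYP-D3(BJ)/def2-SVP in the gas phase, in electronic energy, above the complex of the two partners. Beside it stands a barrier of 14.7 kcal/mol at ωB97M-V/def2-TZVP//B3LYP-D3(BJ)/def2-SVP in the gas phase, in electronic energy, above the complex of the two partners.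

Do C5-C6 and O3-C7 change together, or one after the other? Along the path C5-C6 changes before O3-C7. In numbers, C5-C6 has made half of its change by 43% of the stretch of the path in which the bonds change, and O3-C7 has made half of its change by 62% of that stretch. Along the path the bonds change in one stage.

What lengths and bond orders do C5-C6 and O3-C7 reach near the close of the stretch? 98% into the stretch of the path in which the bonds change, the electronic energy at B3LYP-D3(BJ)/def2-SVP in the gas phase stands at 38.0 kcal/mol below the complex of the two partners; C5-C6 is 1.53 Å long (bond order 0.99), O3-C7 is 1.50 Å long (0.93).

The point at 98% of that stretch is not the path's end: its energy stands 7.9 kcal/mol above the minimum at the product end of the path. The step as a whole carries a -45.9 kcal/mol reaction energy at B3LYP-D3(BJ)/def2-SVP in the gas phase, in electronic energy, between the minima at the two ends of the path.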